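`COc1ccc([CH:6]=[N+:8]=[N-:9])cc1.Cl[C:4]#[CH:5]`

One group changes between these two reactions: the substituent on C4 of the triple bond is a chlorine atom in the chloro member, `C#CCl`, and a methyl group in the methyl member, `C#CC`. The other partner, `COc1ccc(C=[N+]=[N-])cc1`, is the same in both. Write out the chloro case with its labels: `COc1ccc([CH:6]=[N+:8]=[N-:9])cc1.Cl[C:4]#[CH:5]>>COc1ccc([C@H:6]2[N:8]=[N:9][CH:5]=[C:4]2Cl)cc1`. Where does the group sit relative to the reacting atoms? Directly on one of them. C6-C4 forms, N9-C5 forms, and C4 is an atom that gains a bond. You are left with three questions. What does the change do to the barrier? What does each transition state look like? Where does each reaction end?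

Take the barrier. Energies are given in electronic energy at ωB97M-V/def2-TZVP//B3LYP-D3(BJ)/def2-SVP in the gas phase, unless something else is named, and a barrier is counted from the separated molecules. Going from the methyl member to the chloro member lowers the barrier in electronic energy above the separated molecules at ωB97M-V/def2-TZVP//B3LYP-D3(BJ)/def2-SVP in the gas phase by 2.8 kcal/mol, from 17.3 kcal/mol to 14.5 kcal/mol.

Now turn to the transition states, where the reacting atoms form a ring of five atoms in both members. Charges are IAO charges and bond orders are Wiberg bond orders in the IAO basis, at B3LYP-D3(BJ)/def2-SVP. Begin at the atom that bears the group: what charge does C4 carry there? The charge on C4 at the transition state of the chloro member, -0.13 e, is more negative than that at the transition state of the methyl member, -0.05 e. Next come the two new bonds, C6-C4 and N9-C5. How evenly do they change? The synchronicity at the transition state of the methyl member, 0.95, is larger than that at the transition state of the chloro member, 0.87. Look at the methyl member by itself and you find that C6-C4 and N9-C5 are about equally far along at the transition state of the methyl member. And how far along the path do you stand at this point? The transition state is early in both members. Now run through what remains at the transition state, the forming bonds as a pair and the other reacting atoms: the two members are about the same in the mean share of their change in bond order that the two forming bonds have made, the charge on C6, the charge on N9 and the charge on C5, all at the transition state.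

Where does each reaction end? You arrive at a ring of five atoms with the group still on C4: `COc1ccc([C@H]2N=NC=C2Cl)cc1` in the chloro member and `COc1ccc([C@H]2N=NC=C2C)cc1` in the methyl member. The reaction energy in electronic energy between the separate, relaxed molecules of the two sides at ωB97M-V/def2-TZVP//B3LYP-D3(BJ)/def2-SVP in the gas phase for the methyl member, -53.3 kcal/mol, is higher than that for the chloro member, -58.8 kcal/mol. And the barriers at the level of the optimised structures? The barrier in electronic energy above the separated molecules at B3LYP-D3(BJ)/def2-SVP in the gas phase for the methyl member, 13.9 kcal/mol, is higher than that for the chloro member, 10.9 kcal/mol.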